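Note to self on what "the barrier" of one saddle point means, worked through on this step: `CC(C)/[CH:2]=[S+:6]/[O-:3].CS[C:5](C)=[CH2:4]>>CS[C@:5]1(C)[O:3][S:6][C@@H:2](C(C)C)[CH2:4]1`.

Groups first. C2 carries an isopropyl group and one hydrogen and is double-bonded to S6, which holds O3. Formally S6 is positive and O3 negative. On the other partner, C5 carries a methyl group and a methylthio group, and C4, at the other end of the double bond, is a bare methylene end. C2-C4 and O3-C5 are the new bonds. C2-S6 drops to a single bond, and C4-C5 drops to a single bond. The product is a five-membered ring with sulfur and oxygen next to each other, and both groups of the alkene carbon stay on that one ring atom.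

As drawn, from left to right, this step is a 1,3-dipolar cycloaddition of a sulfine (a thiocarbonyl oxide) to an alkene. This sulfine has two forms, and this step starts from the one with the larger group on carbon across from the oxygen; its barrier and reaction energy count from that form alone.

Questions for myself. How high is the climb to the saddle point on the way to those two new bonds? Which number do I mean when I write "the barrier"? How far apart do the numbers sit when the structures stay put and only the energy method is swapped?

Fix the convention: the setting, unless another is named: electronic energy, ωB97M-V/def2-TZVP//B3LYP-D3(BJ)/def2-SVP, the gas phase, with a barrier measured from the separated molecules. On that footing this saddle point has a barrier that comes to 13.7 kcal/mol above the separated molecules, in electronic energy at ωB97M-V/def2-TZVP//B3LYP-D3(BJ)/def2-SVP in the gas phase.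

Now hold the structures and swap the method. Side by side, one set of structures, the saddle point and the minima on both sides as optimised at B3LYP-D3(BJ)/def2-SVP, gives a barrier in electronic energy above the separated molecules in the gas phase of 2.1 kcal/mol at B3LYP-D3(BJ)/def2-SVP, 6.6 kcal/mol at M06-2X/6-311+G(d,p), 5.9 kcal/mol at M06-2X/6-31G(d), 15.7 kcal/mol at ωB97X-D/def2-TZVP and 13.7 kcal/mol at ωB97M-V/def2-TZVP.

Each of these can also be set against the level that made the geometries, and my notes keep three such shifts. One comparison: from B3LYP-D3(BJ)/def2-SVP to M06-2X/6-311+G(d,p)//B3LYP-D3(BJ)/def2-SVP the barrier, counted from the separated molecules, rises by 4.5 kcal/mol; both barriers are in electronic energy in the gas phase. A second: from B3LYP-D3(BJ)/def2-SVP to M06-2X/6-31G(d)//B3LYP-D3(BJ)/def2-SVP the barrier, counted from the separated molecules, rises by 3.8 kcal/mol; both barriers are in electronic energy in the gas phase. A third: from B3LYP-D3(BJ)/def2-SVP to ωB97X-D/def2-TZVP//B3LYP-D3(BJ)/def2-SVP the barrier, counted from the separated molecules, rises by 13.6 kcal/mol; both barriers are in electronic energy in the gas phase.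

Where does the step lead? The step carries a -36.6 kcal/mol reaction energy between the minima at the two ends of the path, in electronic energy at B3LYP-D3(BJ)/def2-SVP in the gas phase. The calculation also has a -31.9 kcal/mol reaction energy between the minima at the two ends of the path, in electronic energy at ωB97M-V/def2-TZVP//B3LYP-D3(BJ)/def2-SVP in the gas phase. The path computed for this step runs through the endo saddle point. Endo and exo go by the alkene's methyl group here, and not by its thioether group.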